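`O[C:3]1=[CH:5]N[CH:9]=[N:7]C1`

C9-C5 and C3-N7 must be made and the double bonds C3-C5 and C9-N7 must become single bonds in `O[C:3]1=[CH:5]N[CH:9]=[N:7]C1>>O[C:3]12C[N:7]1[CH:9]1N[CH:5]12`: what does this step do to the ring, and what barrier does it carry? A carbon-carbon bond forms, a carbon-nitrogen bond forms, a carbon-carbon double bond becomes a single bond and a carbon-nitrogen double bond becomes a single bond: this step and the other members of its class, steps that start from one molecule, taken from a public data set and computed anew, share this pattern of bonds. For the class it counts which bonds change and which of them share an atom, nothing else in the molecule; no member has more than 9 non-hydrogen atoms.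

The reactant is a single six-membered ring of four carbons and two nitrogens. C3 bears the hydroxyl group and is doubly bonded to C5, which carries one hydrogen and is joined to the ring nitrogen that bears a hydrogen. That nitrogen is joined to C9, a carbon with one hydrogen, doubly bonded to N7. A methylene group links N7 back to C3. The methylene carbon stands between C3 and N7, and the hydrogen-bearing nitrogen stands between C5 and C9. At the saddle point the reacting atoms C3, C5, C9 and N7 form a ring of four atoms. In the product each new bond closes a three-membered ring, one of C3, the methylene carbon and N7, the other of C5, the hydrogen-bearing nitrogen and C9. C3 now bears the hydroxyl group, the methylene carbon, N7 and C5; C5 and C9 each have four single bonds, one of them to hydrogen; N7 has three single bonds to ring atoms.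

On geometries from B3LYP-D3(BJ)/def2-SVP throughout: electronic energies in the gas phase, with barriers from the minimum at the reactant end of the path. The barrier of this step: 87.1 kcal/mol at M06-2X/def2-TZVP; 85.3 kcal/mol at ωB97M-V/def2-TZVP; the move, -1.8 kcal/mol. Of its class 91 steps are computed alike: for them that move has a median of -1.3 kcal/mol, and eight of ten lie between -2.8 kcal/mol and +0.5 kcal/mol: this step lies inside that span. The class moves by -1.3 kcal/mol in the median, by less than its allowance; on a single step the median may help or not; what carries over to a next step computed alike is the barrier at M06-2X/def2-TZVP plus the class's median, with an allowance of 1.8 kcal/mol, as an estimate of the barrier at ωB97M-V/def2-TZVP: eight of ten or more of the counted steps lay inside. If nothing is added, this step's barrier at M06-2X/def2-TZVP is 1.8 kcal/mol off the one at ωB97M-V/def2-TZVP; once the median is added the distance is 0.5 kcal/mol (the sum: 85.8 kcal/mol): within the allowance. The 91 steps counted include this step.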